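On seeing `[CH2:1]=[CH:9][O:3][C@@H:4]([CH:8]=[CH2:7])Cc1ccccc1` and its product `[O:3]=[CH:9][CH2:1][CH2:7]/[CH:8]=[CH:4]/Cc1ccccc1`, the forecaster thought of a shift of an allyl vinyl ether through a cyclic arrangement of the reacting atoms. The drawn structures say what has to happen. O3 is bonded to C4 on one side and to C9 on the other. The O3-C4 bond breaks, and a new bond C1-C7 forms between the two methylene ends. C9-O3 rises to a double bond, and C4-C8 rises to a double bond as well. C1-C9 drops to a single bond, and so does C8-C7. The benzyl group stays on C4 throughout. The labelled reaction is `c1ccc(C[C@@H:4]([O:3][CH:9]=[CH2:1])[CH:8]=[CH2:7])cc1>>c1ccc(C/[CH:4]=[CH:8]/[CH2:7][CH2:1][CH:9]=[O:3])cc1`. The route asked about passes through a ring of six reacting atoms in the boat shape.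

How high would the barrier be? The forecaster reasoned that the boat should cost more than the alternative shape of the ring. It thought that the benzyl group on C4 would help somewhat, since a secondary carbon should weaken the breaking bond to oxygen. The forecaster judged that the phenyl ring would not conjugate with the reacting atoms, because a methylene group stands between them. The forecaster concluded that the aldehyde and the internal alkene of the product should make the step release energy.

What would the geometry look like? The forecaster pictured an open six-centre arrangement, with the forming carbon-carbon contact expected to be long and the carbon-oxygen bond expected to be stretched. It reasoned that both bonds would stand about midway in their change, so that the transition state should be central.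

Where does the forming bond stand at the saddle point? The optimised structure has C1-C7 at 2.45 Å at the transition state, against C1-C7 at 1.53 Å at the product end of the path. On this distance, the blind forecast of 2.25 Å for C1-C7 at the transition state came out 0.20 Å too short.

And the breaking bond? It starts with O3-C4 at 1.43 Å at the reactant end of the path, and the saddle point shows O3-C4 at 2.01 Å at the transition state. The forecast of 1.95 Å for O3-C4 came out 0.06 Å too short, which counts as a hit.

Is this saddle point the right one, and what moves in it? The structure carries a single imaginary frequency of 373i cm-1. Within that mode, of the stretching of the two forming and breaking bonds in the imaginary mode, C1-C7 makes up 55%.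

How far have the bonds come? A word on the quantities used: the charges are IAO charges and the bond orders are of Wiberg's kind, in the IAO basis, at B3LYP-D3(BJ)/def2-SVP. The saddle point shows a C1-C7 bond order of 0.28 at the transition state and an O3-C4 bond order of 0.35. On that scale, C1-C7 has covered 28% of the way to its product bond order, while O3-C4 has covered 62% of the way to its product bond order. Against the forecaster's guess that both bonds would stand about midway, C1-C7 falls short of that point and O3-C4 lies beyond it. The four bonds that only change their order show, on the oxygen side, a C9-O3 bond order of 1.42 and a C1-C9 bond order of 1.52. On the allyl side stand a C4-C8 bond order of 1.38 and a C8-C7 bond order of 1.56. As for the sequence, along the path O3-C4 changes before C1-C7, and the path has a single stage. On average the two forming and breaking bonds stand at 45% of their change in bond order at the transition state. Concerning the place of the saddle point between the two ends, the blind forecast that the transition state would be central holds: the transition state is central.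

Does charge move onto the oxygen on the way? O3 goes from a charge of -0.33 e on O3 at the reactant end of the path to a charge of -0.45 e on O3 at the transition state. C4 goes from a charge of 0.10 e on C4 at the reactant end of the path to a charge of 0.04 e on C4 at the transition state.

What remains is the energy. The convention comes first: barriers are counted from the reactant at its lowest located minimum; unless something else is named they are given in free energy (harmonic, 1 M), in the gas phase, at ωB97M-V/def2-TZVP//B3LYP-D3(BJ)/def2-SVP. For the step as a whole the calculation finds a reaction energy in free energy (harmonic, 1 M) between the separate, relaxed molecules of the two sides at ωB97M-V/def2-TZVP//B3LYP-D3(BJ)/def2-SVP in the gas phase that comes to -15.2 kcal/mol. A continuum of acetonitrile has been tried too: going from the gas phase to the SMD (solvation model based on density) continuum model of acetonitrile at B3LYP-D3(BJ)/def2-SVP, in electronic energy, lowers the barrier, counted from the reactant at its lowest located minimum, by 1.4 kcal/mol. The functional matters for the height of the climb: one of them yields a barrier of 28.4 kcal/mol in free energy (harmonic, 1 M) above the reactant at its lowest located minimum at B3LYP-D3(BJ)/def2-SVP in the gas phase. Another yields a barrier of 36.5 kcal/mol in free energy (harmonic, 1 M) above the reactant at its lowest located minimum at M06-2X/def2-TZVP//B3LYP-D3(BJ)/def2-SVP in the gas phase. The reference value is a barrier of 35.2 kcal/mol in free energy (harmonic, 1 M) above the reactant at its lowest located minimum at ωB97M-V/def2-TZVP//B3LYP-D3(BJ)/def2-SVP in the gas phase. Set against it, the blind forecast of 35.0 kcal/mol for the barrier in free energy (harmonic, 1 M) above the reactant at its lowest located minimum at ωB97M-V/def2-TZVP//B3LYP-D3(BJ)/def2-SVP in the gas phase came out 0.2 kcal/mol too low, which counts as a hit.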